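I look at the drawing and read it atom by atom: `C=C[C:2]#[N+:1][O-:4].CCS(=O)(=O)[C:7]#[N:3]>>C=C[c:2]1[n:1][o:4][c:7](S(=O)(=O)CC)[n:3]1`. On the left, C2 carries a vinyl group and sits in a triple bond to N1. N1 holds the positive formal charge, and O4, bound to N1, holds the negative one. In the other molecule, C7 carries an ethylsulfonyl group through its sulfur atom and sits in a triple bond to N3. N3 is a bare end with no substituent. Partner A is `C=C[C:2]#[N+:1][O-:4]`, which bears N1, C2 and O4, and partner B is `CCS(=O)(=O)[C:7]#[N:3]`, which bears N3 and C7.

Now the right side. I walk round the product ring: C2, N1, O4, C7, N3, and back to C2. That ring has five atoms. C2-N3 forms. O4-C7 forms. C2-N1 and N3-C7 are triple bonds on the left and ring bonds on the right. The step drawn here, read from left to right, is a 1,3-dipolar cycloaddition of a nitrile oxide to a nitrile.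

I write down what is open. How long are the new bonds at the saddle point? How far has each come? Which partner gives electrons? What does it cost to bend each partner? How high is the climb, and where does it end?

I take the geometry. The optimised saddle point has lengths of 2.07 Å for C2-N3 and 2.19 Å for O4-C7 at the transition state. Those are distances, and I want bonding as well. The bond orders are of Wiberg's kind, in the IAO basis and the charges are IAO charges, at B3LYP-D3(BJ)/def2-SVP. Which new bond has the greater order? The bond order of C2-N3 at the transition state, 0.30, is larger than that of O4-C7, 0.23. How far along the way is each? C2-N3 has covered 25% of the way to its product bond order at the transition state, and O4-C7 has covered 20% of the way to its product bond order. The two forming bonds have made 22% of their change in bond order on average. I can now place the saddle point: this is an early transition state. The old bonds come next. I read an N1-O4 bond order of 1.34 at the transition state, a C2-N1 bond order of 2.09 and an N3-C7 bond order of 2.61. One more note on the path: the path has a single stage.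

Electrons now. Which way do they go? Partner A has given up 0.06 e of charge at the transition state, and partner B has taken up 0.06 e of charge at the transition state.

Energies are next. Barriers are counted from the separated molecules; unless something else is named they are given in free energy (low modes after Grimme, 1 M), in the gas phase, at ωB97M-V/def2-TZVP//B3LYP-D3(BJ)/def2-SVP. Which orbital pair lies closer? The gap from the HOMO of partner B to the LUMO of partner A at B3LYP-D3(BJ)/def2-SVP, 7.5 eV, is larger than the gap from the HOMO of partner A to the LUMO of partner B at B3LYP-D3(BJ)/def2-SVP, 5.5 eV. What does the bending cost? The electronic distortion energy of partner A at B3LYP-D3(BJ)/def2-SVP in the gas phase, 20.1 kcal/mol, is larger than that of partner B, 3.5 kcal/mol. What do the bent partners get back from each other? The calculation finds an electronic interaction energy of -20.0 kcal/mol between the two distorted partners at the transition state at B3LYP-D3(BJ)/def2-SVP in the gas phase. I close that account: the 20.1 kcal/mol of electronic energy to distort partner A, the 3.5 kcal/mol of electronic energy to distort partner B and the electronic interaction energy of -20.0 kcal/mol between them add up to the barrier of 3.6 kcal/mol in electronic energy above the separated molecules at B3LYP-D3(BJ)/def2-SVP in the gas phase.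

How high is the climb in free energy? The calculation gives a barrier in free energy (low modes after Grimme, 1 M) above the separated molecules at ωB97M-V/def2-TZVP//B3LYP-D3(BJ)/def2-SVP in the gas phase that comes to 20.7 kcal/mol. Where does the step end? It ends at a reaction energy in free energy (low modes after Grimme, 1 M) between the separate, relaxed molecules of the two sides at ωB97M-V/def2-TZVP//B3LYP-D3(BJ)/def2-SVP in the gas phase that comes to -46.3 kcal/mol.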